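`O=[S:6]1(=O)[CH2:5][CH:9]=[C:8](c2ccc(F)cc2)[CH2:1]1`

Two bonds have to break here, C5-S6 and C1-S6. Both end at S6, so the sulfur leaves the five-membered ring of `O=[S:6]1(=O)[CH2:5][CH:9]=[C:8](c2ccc(F)cc2)[CH2:1]1` with its two oxygens, as sulfur dioxide, `O=S=O`. What stays behind is a chain of four carbons, C5, C9, C8 and C1, with the fluorophenyl group on C8. In that chain C5-C9 rises to a double bond and C8-C1 rises to a double bond, while C9-C8 drops to a single bond. That gives us the diene `C=CC(=C)c1ccc(F)cc1`.

Let us be clear about what we have on the board. The saddle point of this step and the minima on both sides were optimised at B3LYP-D3(BJ)/def2-SVP in gas phase. Every other level we look at today is a single point on those structures. So we have some open questions. How high is the barrier at the geometry's own level? How far does that number differ from one level to the next? And what energy lies between the two sides of the step at each level?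

What follows is electronic energy at B3LYP-D3(BJ)/def2-SVP in the gas phase wherever nothing else is named, with each barrier counted from the reactant at its lowest located minimum.

We take the shifts now, and the heights themselves afterwards. We begin with the functional of the geometry's own level, on another basis set. Set against B3LYP-D3(BJ)/def2-SVP, B3LYP-D3(BJ)/def2-TZVP//B3LYP-D3(BJ)/def2-SVP raises the barrier, counted from the reactant at its lowest located minimum, by 5.3 kcal/mol, both in electronic energy in the gas phase.

Now we change the functional and take three basis sets in turn. With the first of them, set against B3LYP-D3(BJ)/def2-SVP, ωB97X-D/def2-SVP//B3LYP-D3(BJ)/def2-SVP raises the barrier, counted from the reactant at its lowest located minimum, by 8.8 kcal/mol, both in electronic energy in the gas phase. With the second, set against B3LYP-D3(BJ)/def2-SVP, ωB97X-D/6-311+G(d,p)//B3LYP-D3(BJ)/def2-SVP raises the barrier, counted from the reactant at its lowest located minimum, by 9.3 kcal/mol, both in electronic energy in the gas phase. With the third, set against B3LYP-D3(BJ)/def2-SVP, ωB97X-D/def2-TZVP//B3LYP-D3(BJ)/def2-SVP raises the barrier, counted from the reactant at its lowest located minimum, by 14.1 kcal/mol, both in electronic energy in the gas phase.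

One further functional remains, on a single basis set. Set against B3LYP-D3(BJ)/def2-SVP, ωB97M-V/def2-TZVP//B3LYP-D3(BJ)/def2-SVP raises the barrier, counted from the reactant at its lowest located minimum, by 14.0 kcal/mol, both in electronic energy in the gas phase.

Now the heights, in the same order, with the geometry's own level at the head of the list. The calculation gives a barrier of 19.9 kcal/mol in electronic energy above the reactant at its lowest located minimum at B3LYP-D3(BJ)/def2-SVP in the gas phase. With that functional on the other basis set, the step shows a barrier of 25.2 kcal/mol in electronic energy above the reactant at its lowest located minimum at B3LYP-D3(BJ)/def2-TZVP//B3LYP-D3(BJ)/def2-SVP in the gas phase. The next functional brings a barrier of 28.7 kcal/mol in electronic energy above the reactant at its lowest located minimum at ωB97X-D/def2-SVP//B3LYP-D3(BJ)/def2-SVP in the gas phase. Its second basis set brings a barrier of 29.2 kcal/mol in electronic energy above the reactant at its lowest located minimum at ωB97X-D/6-311+G(d,p)//B3LYP-D3(BJ)/def2-SVP in the gas phase. Its third brings a barrier of 34.0 kcal/mol in electronic energy above the reactant at its lowest located minimum at ωB97X-D/def2-TZVP//B3LYP-D3(BJ)/def2-SVP in the gas phase. The remaining functional brings a barrier of 33.9 kcal/mol in electronic energy above the reactant at its lowest located minimum at ωB97M-V/def2-TZVP//B3LYP-D3(BJ)/def2-SVP in the gas phase.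

That leaves the energy between the two sides, with sulfur dioxide and the diene apart from each other, and we keep the same order of levels. We start from a 9.4 kcal/mol reaction energy in electronic energy between the separate, relaxed molecules of the two sides at B3LYP-D3(BJ)/def2-SVP in the gas phase. The other basis set on that functional brings a 14.6 kcal/mol reaction energy in electronic energy between the separate, relaxed molecules of the two sides at B3LYP-D3(BJ)/def2-TZVP//B3LYP-D3(BJ)/def2-SVP in the gas phase. The next functional shows a 13.3 kcal/mol reaction energy in electronic energy between the separate, relaxed molecules of the two sides at ωB97X-D/def2-SVP//B3LYP-D3(BJ)/def2-SVP in the gas phase. On its second basis set we read a 13.2 kcal/mol reaction energy in electronic energy between the separate, relaxed molecules of the two sides at ωB97X-D/6-311+G(d,p)//B3LYP-D3(BJ)/def2-SVP in the gas phase. On its third we read an 18.8 kcal/mol reaction energy in electronic energy between the separate, relaxed molecules of the two sides at ωB97X-D/def2-TZVP//B3LYP-D3(BJ)/def2-SVP in the gas phase. The remaining functional closes the list with an 18.4 kcal/mol reaction energy in electronic energy between the separate, relaxed molecules of the two sides at ωB97M-V/def2-TZVP//B3LYP-D3(BJ)/def2-SVP in the gas phase.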